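`C[S@@:9]([CH2:7][CH3:5])=[N:2]C(=O)c1ccc(C(F)(F)F)cc1`

Which of the bonds H5-N2, H5-C5 and C7-S9 are made and which are broken in `C[S@@:9]([CH2:7][CH3:5])=[N:2]C(=O)c1ccc(C(F)(F)F)cc1>>[CH2:5]=[CH2:7].C[S:9][NH:2]C(=O)c1ccc(C(F)(F)F)cc1`?

The step drawn here, read from left to right, is a syn elimination of a sulfilimine over five centres, the nitrogen taking the beta hydrogen, giving an alkene and a sulfenamide.

H5-N2 is the new bond on the product side, and it stands in the sulfenamide. H5-C5 and C7-S9 are gone from that side. C5-C7, drawn single in the reactant, rises to a double bond in the alkene.

Which molecule stands on the left? It is a sulfilimine with an ethyl group on sulfur. That group is held to S9 through C7, and its terminal carbon C5 is the methyl end that carries H5. A second alkyl group on S9 is a plain methyl.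

What sits at the nitrogen? N2 is acylated: it carries a benzoyl group whose ring bears a trifluoromethyl group para to the carbonyl carbon. The sulfur-nitrogen bond is drawn double on this side.

Which molecules stand on the right? One is ethene, built from C5 and C7 with their remaining hydrogens. The other is the sulfenamide, where the sulfur-nitrogen bond is drawn single and the former H5 sits on N2.

What does the drawing say of charge and configuration? No formal charge is drawn on either side. S9 has a defined configuration in the sulfilimine, and no configuration is drawn at S9 in the sulfenamide.

In this class one molecule becomes two; the geometries, the harmonic frequencies and the energies all come from one level, B3LYP-D3(BJ)/def2-SVP in the gas phase; for both reaction energies the reactant side's energy is taken off the product side's: a difference between the separate, relaxed molecules of the two sides. This step's reaction energy: 4.4 kcal/mol in electronic energy, 1.7 kcal/mol with zero-point energy; the correction is -2.7 kcal/mol. Every vibration keeps some energy even at absolute zero, its zero-point energy; two molecules made from one have fewer vibrations together than the one had. Leaving the class aside and counting all 8,144 computed steps in which one molecule becomes two, none larger than 24 non-hydrogen atoms, -3.8 kcal/mol is the median correction, and from -5.0 kcal/mol to -2.4 kcal/mol lie four in five; for a step whose class is not counted, that gives: electronic reaction energy less 3.8 kcal/mol, margin 1.4 kcal/mol. Counting this class alone, 39 steps give a median correction of -2.9 kcal/mol, four in five between -3.1 kcal/mol and -2.3 kcal/mol; this step's own correction lies inside that range. Knowing the class sharpens the estimate: take 2.9 kcal/mol off the electronic reaction energy of a further step to reach the one with zero-point energy, margin 0.6 kcal/mol, as far as that range reaches from the median; neither margin says how accurate a reaction energy is at this level: each measures the spread of the correction. This step by the coarser rule: 0.6 kcal/mol, against 1.7 kcal/mol from the calculation, a gap of 1.1 kcal/mol, inside that rule's margin of 1.4 kcal/mol. With the class known, 4.4 kcal/mol less 2.9 kcal/mol comes to 1.5 kcal/mol, which leaves 0.2 kcal/mol to the computed 1.7 kcal/mol, inside the class's margin of 0.6 kcal/mol; the nearer estimate is the class's.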